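Which bonds between the labelled atoms have to be made, and which broken, to take this molecule apart? You can read them off the reaction as drawn: `N#C[C:5]1=[C:1](C#N)[C@H:2]2[CH2:7][CH2:6][C@@H:10]1[CH:3]=[C:4]2c1cc(F)cc(F)c1>>N#C[c:5]1[c:1](C#N)[cH:2][c:4](-c2cc(F)cc(F)c2)[cH:3][cH:10]1.[CH2:7]=[CH2:6]`. The step drawn here, read from left to right, is a retro-Diels-Alder loss of an alkene from a bicyclooctadiene to an arene.

Start with what breaks: C2-C7 and C10-C6, two bonds. And what forms? You will find no link between atoms that were apart in the reactant, and every other change is a change of bond order.

Now look at the reactant. C2 and C10 are its two bridgeheads, each bearing one hydrogen, and three bridges run between them. One bridge is the C1-C5 double bond, with a cyano group on C1 and another on C5; C1 is bonded to C2, and C5 to C10. The second bridge is the C3-C4 double bond: C4 is bonded to C2 and bears the difluorophenyl group, while C3 bears a hydrogen and is bonded to C10. The third bridge is saturated, two methylene carbons, with C7 on C2 and C6 on C10.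

What do you have at the end? C6-C7 rises to a double bond, and those two carbons leave as ethene. The six atoms C1, C2, C4, C3, C10 and C5 make up the new benzene ring. C2-C1, C2-C4, C5-C10 and C10-C3 each gain double-bond character, and C1-C5 and C3-C4, drawn double in the reactant, become bonds of that ring. C2 and C10 keep their hydrogens, and the difluorophenyl group on C4 now stands para to the cyano group on C5.

Barriers from the reactant at its lowest located minimum, in electronic energy, in the gas phase, on geometries optimised at B3LYP-D3(BJ)/def2-SVP. The barrier of this step: 33.7 kcal/mol at M06-2X/def2-TZVP; 36.7 kcal/mol at ωB97M-V/def2-TZVP; the move, +3.0 kcal/mol. Eight of ten of the 112 steps of its class computed alike show a move between +2.9 kcal/mol and +3.5 kcal/mol, with a median of +3.2 kcal/mol: this step lies inside that span. The barrier at M06-2X/def2-TZVP with the class's median added came within 0.3 kcal/mol of the barrier at ωB97M-V/def2-TZVP in eight of ten or more of these steps: allow for as much on a next step of the class. For this step too the sum came within the allowance: 36.9 kcal/mol, 0.2 kcal/mol from its barrier at ωB97M-V/def2-TZVP; without the median added the miss is 3.0 kcal/mol; this step is itself among the 112 steps counted.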